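Read from its left side, the reaction `CCO[C:5]1=[CH:3][C@@H:8](c2ccccc2)[S:2](=O)(=O)[CH2:4]1>>CCO[C:5](/[CH:3]=[CH:8]/c1ccccc1)=[CH2:4].O=[S:2]=O` starts from a ring that carries an ethoxy group on C5, a phenyl group and a hydrogen on C8, and two oxygens on S2. The step drawn here, read from left to right, is a cheletropic loss of sulfur dioxide from a 3-sulfolene to a diene. The reactant is a five-membered ring built from C5, C3, C8, S2 and C4, with sulfur as its one heteroatom. C5 and C3 share the ring's carbon-carbon double bond, and C3 bears one hydrogen. C8 stands between C3 and S2 and is the one stereocentre drawn in the reactant. C4 is a methylene carbon between C5 and S2. The sulfur is thus bonded to two ring carbons with different substituents: C8 bears the phenyl group, while C4 bears two hydrogens. The ethyl group on the oxygen at C5 takes no part in the bond changes.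

Two bonds break, C8-S2 and C4-S2, and S2 departs with its two oxygens as sulfur dioxide, `O=S=O`. C8-C3 rises to a double bond. C5-C4 also rises to a double bond, and C3-C5 drops to a single bond. The ring is gone in the open-chain diene `[CH2:4]=[C:5](/[CH:3]=[CH:8]/c1ccccc1)OCC`. Its two new double bonds end in a terminal methylene at C4 and in the phenyl-bearing C8, which is no longer a stereocentre. The phenyl group and C5 are drawn trans across C8-C3, and the ethoxy group stays on C5.

Gas phase, electronic energies, barriers from the reactant at its lowest located minimum; the geometries come from B3LYP-D3(BJ)/def2-SVP. -0.2 kcal/mol: by so much this step's barrier moves from B3LYP/def2-SVP, 15.5 kcal/mol, to B3LYP-D3(BJ)/def2-SVP, 15.3 kcal/mol. Eight of ten of the 477 steps of its class computed alike show a move between -1.0 kcal/mol and +1.1 kcal/mol, with a median of 0.0 kcal/mol: this step lies inside that span. The class's median move, 0.0 kcal/mol, is small: what counts on a next step of this class computed alike is the allowance: the barrier at B3LYP/def2-SVP with the median added came within 1.1 kcal/mol of the barrier at B3LYP-D3(BJ)/def2-SVP in eight of ten or more of these steps. Held against this step: the sum, 15.5 kcal/mol, lies 0.2 kcal/mol from the barrier at B3LYP-D3(BJ)/def2-SVP, 15.3 kcal/mol: inside the allowance. B3LYP-D3(BJ)/def2-SVP puts this step's barrier too low: on the same geometries ωB97M-V/def2-TZVP gives 29.5 kcal/mol.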